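`C1CC1/[CH:3]=[CH:5]/[CH:1]=[CH2:6].NC(=O)[CH:7]=[CH2:8]`

Let us begin with the ring of six atoms in which the bonds change: C3, C5, C1, C6, C7 and C8. On the board we have `C1CC1/[CH:3]=[CH:5]/[CH:1]=[CH2:6].NC(=O)[CH:7]=[CH2:8]>>NC(=O)[C@@H:7]1[CH2:6][CH:1]=[CH:5][C@@H:3](C2CC2)[CH2:8]1`. The step drawn here, read from left to right, is a Diels-Alder reaction. On the left, one molecule carries a four-carbon chain running from C3 through C5 and C1 to C6, with a cyclopropyl group on C3. The other carries the double bond C7-C8, with a carbamoyl group on C7. On the right, the two molecules have become one, and we can read off what must change. Two bonds form: C6-C7 forms and C3-C8 forms. C1-C5 rises to a double bond. C6-C1 drops to a single bond, C5-C3 drops to a single bond, and C7-C8 drops to a single bond. The saddle point between the two sides is exo, with the carbamoyl group as the reference group, and has that group's carbonyl s-cis to the reacting double bond C7-C8.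

How high is that saddle point? One saddle point can carry several numbers, all of them correct. Which kind of energy do we mean? Counted from where? At which level, and in which medium? We fix those choices before we write anything down. Unless something else is named, an energy here is an electronic energy at ωB97M-V/def2-TZVP on geometries from B3LYP-D3(BJ)/def2-SVP in the gas phase and a barrier is counted from the separated molecules. With that settled, the calculation gives a 17.0 kcal/mol barrier above the separated molecules, in electronic energy at ωB97M-V/def2-TZVP//B3LYP-D3(BJ)/def2-SVP in the gas phase.

What becomes of the number when we keep the structures and change the level? Side by side, the barrier in electronic energy above the separated molecules in the gas phase, always with the saddle point and the minima on both sides as optimised at B3LYP-D3(BJ)/def2-SVP, comes to 11.1 kcal/mol at B3LYP-D3(BJ)/def2-SVP, 10.8 kcal/mol at B3LYP-D3(BJ)/6-31G(d), 11.7 kcal/mol at PBE0-D3(BJ)/def2-TZVP, 14.7 kcal/mol at ωB97X-D/def2-SVP and 17.0 kcal/mol at ωB97M-V/def2-TZVP. Now we set the entries one at a time against the level that produced the geometries. First, in electronic energy in the gas phase, the change from B3LYP-D3(BJ)/def2-SVP to B3LYP-D3(BJ)/6-31G(d)//B3LYP-D3(BJ)/def2-SVP moves the barrier, counted from the separated molecules, by 0.3 kcal/mol: the two values count as about the same. Next, in electronic energy in the gas phase, the change from B3LYP-D3(BJ)/def2-SVP to PBE0-D3(BJ)/def2-TZVP//B3LYP-D3(BJ)/def2-SVP moves the barrier, counted from the separated molecules, by 0.6 kcal/mol: the two values count as about the same. Then, in electronic energy in the gas phase, the change from B3LYP-D3(BJ)/def2-SVP to ωB97X-D/def2-SVP//B3LYP-D3(BJ)/def2-SVP raises the barrier, counted from the separated molecules, by 3.6 kcal/mol.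

One variation on the barrier remains: what does a continuum around the molecules do to the number? We take one solvent with two models, then a second solvent the same way. At B3LYP-D3(BJ)/def2-SVP, in electronic energy, a conductor-like polarizable continuum model of toluene in place of the gas phase raises the barrier, counted from the separated molecules, by 1.3 kcal/mol. Next, at B3LYP-D3(BJ)/def2-SVP, in electronic energy, the SMD (solvation model based on density) continuum model of toluene in place of the gas phase raises the barrier, counted from the separated molecules, by 1.7 kcal/mol. For the second solvent, at B3LYP-D3(BJ)/def2-SVP, in electronic energy, a conductor-like polarizable continuum model of acetonitrile in place of the gas phase raises the barrier, counted from the separated molecules, by 2.5 kcal/mol. Finally, at B3LYP-D3(BJ)/def2-SVP, in electronic energy, the SMD (solvation model based on density) continuum model of acetonitrile in place of the gas phase raises the barrier, counted from the separated molecules, by 2.5 kcal/mol.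

Where does the step lead? The right-hand side is `NC(=O)[C@@H:7]1[CH2:6][CH:1]=[CH:5][C@@H:3](C2CC2)[CH2:8]1`, with the cyclopropyl group still on C3 and the carbamoyl group still on C7. The step has a -41.1 kcal/mol reaction energy between the minima at the two ends of the path, in electronic energy at ωB97M-V/def2-TZVP//B3LYP-D3(BJ)/def2-SVP in the gas phase. It also has a -37.1 kcal/mol reaction energy between the minima at the two ends of the path, in electronic energy at B3LYP-D3(BJ)/def2-SVP in the gas phase.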